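`C[C:8](=[CH2:4])[C:1](CC#N)=[N+:5]=[N-:7]`

Which bonds have to be made and broken among C1, C4, C8, N5 and N7? Read them off the reaction: `C[C:8](=[CH2:4])[C:1](CC#N)=[N+:5]=[N-:7]>>C[C:8]1=[C:1](CC#N)[N:5]=[N:7][CH2:4]1`. The step drawn here, read from left to right, is a 1,5-electrocyclisation of a vinyldiazo compound to a 3H-pyrazole. C4-N7 is the one new bond, and it closes the ring. Is any bond broken outright? No pair of atoms bonded on the left comes apart on the right. C4-C8 and C1-N5 each drop to a single bond, and C8-C1 rises to a double bond. What do you start from? An open chain in which C1 is the diazo carbon, N5 bears the positive formal charge and N7, at the end, bears the negative one. C4 is a terminal methylene, double-bonded to C8, and C8 carries a methyl group. C1 carries a methylene that ends in the cyano group. And the product? It is a five-membered ring of C8, C1, N5, N7 and C4 with no formal charges, in which C4 is a methylene bonded to N7 and C8. Each reaction energy is taken between the reactant and the product, each at its lowest located minimum; electronic energies in the gas phase are used throughout; the two levels differ in how the energy is computed, not in the structures: the geometries are those of B3LYP-D3(BJ)/def2-SVP. This step's reaction energy is -13.0 kcal/mol at M06-2X/def2-TZVP and -16.9 kcal/mol at ωB97M-V/def2-TZVP: the reaction energy shifts by -3.9 kcal/mol. Among the 99 steps counted for this class, the shift has a median of -3.8 kcal/mol, eight of ten from -4.5 kcal/mol to -3.5 kcal/mol; this step, one of those counted, lies inside that span. On a further step of the class, its reaction energy at M06-2X/def2-TZVP less 3.8 kcal/mol stands for the one at ωB97M-V/def2-TZVP, with a margin of 0.7 kcal/mol, as far as that span reaches from the median; it is the shift's spread that the margin measures: how near either level comes to the true value is another matter. For this step the rule yields -13.0 kcal/mol less 3.8 kcal/mol, that is -16.8 kcal/mol, against -16.9 kcal/mol at ωB97M-V/def2-TZVP, a gap of 0.1 kcal/mol, inside the margin; without the median shift the two values lie 3.9 kcal/mol apart.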